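`C[c:9]1[cH:1][cH:8]c(=O)o[cH:2]1.c1coc([C:5]#[CH:7])c1`

I read the groups first. C9 carries a methyl group and sits between C1 and C2 in the six-membered ring of `C[c:9]1[cH:1][cH:8]c(=O)o[cH:2]1`. C2 is bonded to the ring oxygen. C8 is bonded to the ring carbonyl carbon. In `c1coc([C:5]#[CH:7])c1`, C5 carries the furyl group and C7 is the bare alkyne end with its hydrogen. The whole step as drawn: `C[c:9]1[cH:1][cH:8]c(=O)o[cH:2]1.c1coc([C:5]#[CH:7])c1>>C[C:9]1=[CH:1][C@H:8]2C(=O)O[C@@H:2]1[CH:7]=[C:5]2c1ccco1`.

As drawn, from left to right, this step is a Diels-Alder reaction of a 2-pyrone with an alkyne.

I count the changes. Two bonds form: C8-C5 and C2-C7. C1-C9 rises to a double bond. C5-C7 is a triple bond on the left and a double bond on the right. C8-C1 and C9-C2 are drawn single in the adduct. C5 and C7 bridge C8 and C2 there.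

Next comes the forecaster's reasoning. The forecaster reasoned that the ring oxygen would feed electrons into C2. It thought the carbonyl would pull electrons away from C8. It reasoned that the furyl group would conjugate with C5 and leave the larger coefficient on C7. C2-C7 should therefore run ahead of C8-C5. The forecaster judged the ring too weak an acceptor and the alkyne too weak a donor for a zwitterionic intermediate. The path should then run in one stage. It argued that an alkyne would be a poorer partner than an alkene. It reasoned that the ring would give up stabilization on bonding. It guessed a figure for the barrier from those two points. It expected a central transition state.

Now the calculation. Barriers are counted from the complex of the two partners; unless something else is named they are given in electronic energy, in the gas phase, at B3LYP-D3(BJ)/def2-SVP. By bond order is meant the Wiberg bond order in the IAO basis, by charge the IAO charge.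

I keep my eye on C2-C7 and C8-C5. 2% into the stretch of the path in which the bonds change, the electronic energy at B3LYP-D3(BJ)/def2-SVP in the gas phase stands at 14.6 kcal/mol above the complex of the two partners; C8-C5 is 3.18 Å long (bond order 0.02), C2-C7 is 2.36 Å long (0.10).

Where does the transition state lie? The transition state comes at 23% of the stretch of the path in which the bonds change. The blind forecast that the transition state would be central does not hold: judged by how far the bond changes have come at the transition state, 32% on average (under 40% early, over 60% late), the transition state is early; the per cent of the stretch says where it lies on the way, which is another measure.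

Do C2-C7 and C8-C5 change together, or one after the other? The blind forecast that C2-C7 would change before C8-C5 along the path holds: along the path C8-C5 lags behind C2-C7. C2-C7 is half changed at 22% of the stretch of the path in which the bonds change; C8-C5 is half changed at 71% of that stretch.

How high is the transition state? The calculation comes to a 32.4 kcal/mol barrier in electronic energy above the complex of the two partners at ωB97M-V/def2-TZVP//B3LYP-D3(BJ)/def2-SVP in the gas phase. Beside that stands a 24.7 kcal/mol barrier in electronic energy above the complex of the two partners at B3LYP-D3(BJ)/def2-SVP in the gas phase. The blind forecast of 27.0 kcal/mol for the barrier in electronic energy above the complex of the two partners at B3LYP-D3(BJ)/def2-SVP in the gas phase was 2.3 kcal/mol too high.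

Then I check C8-C5 once more. 49% into the stretch of the path in which the bonds change, the electronic energy at B3LYP-D3(BJ)/def2-SVP in the gas phase stands at 21.1 kcal/mol above the complex of the two partners; C8-C5 is 2.69 Å long (bond order 0.24), C2-C7 is 1.60 Å long (0.84). At 49% of that stretch the path is not yet at its end: the energy there lies 53.6 kcal/mol above the minimum at the product end of the path. The step has a reaction energy in electronic energy between the minima at the two ends of the path at B3LYP-D3(BJ)/def2-SVP in the gas phase that comes to -32.5 kcal/mol.

How many stages does the path run in? The blind forecast that the path would run in one stage holds: the path has a single stage.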